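`C[C:3]#[N+:8][C-:6](c1cccc(F)c1)[CH:5]=[CH2:1]`

Reading the groups off the drawing: C3 carries a methyl group, C6 carries a meta-fluorophenyl ring, and C6 also carries a vinyl group made up of C5 and C1, all in `C[C:3]#[N+:8][C-:6](c1cccc(F)c1)[CH:5]=[CH2:1]>>C[C:3]1=[N:8][C:6](c2cccc(F)c2)=[CH:5][CH2:1]1`.

The step drawn here, read from left to right, is a 1,5-electrocyclisation of a C-vinyl nitrile ylide.

Now the reactant, along its chain. C3 is triply bonded to N8, which has the formal plus charge. N8 is singly bonded to C6, which has the formal minus charge, so the two formal charges stand on neighbouring atoms and the molecule is neutral overall. C6 has three neighbours: N8, the aryl ring and C5. C5 bears one hydrogen and is doubly bonded to C1, a methylene end with two hydrogens. The fluorine stands on the aryl ring, meta to the ring carbon attached to C6. So the open chain runs C3, N8, C6, C5, C1, with the methyl group on one end and the two hydrogens on the other.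

What has to change can be read by setting the two drawings side by side. C3-C1 forms, joining the two ends of the chain, so a ring closes. This is the only new bond between atoms that were unconnected, and no bond is marked as breaking. C5-C1 drops to a single bond. C6-C5 rises to a double bond. C3-N8, triple in the reactant, is drawn double in the product. No hydrogen changes its atom, and the methyl group and the aryl ring stay where they are.

The product is a neutral five-membered ring of C3, N8, C6, C5 and C1, with no formal charges, in which C3 bears the methyl group, C6 the aryl ring, C5 one hydrogen and C1 two.

Counted from the reactant at its lowest located minimum; in this class one molecule passes through the saddle point; all at B3LYP-D3(BJ)/def2-SVP, geometries and harmonic frequencies too, as an ideal gas at 298.15 K and 1 atm. A Gibbs free energy of activation adds to the electronic barrier the changes in zero-point energy, thermal enthalpy and, times minus the temperature, entropy. The barrier goes from 11.5 kcal/mol in electronic energy to 12.4 kcal/mol in free energy: by +0.9 kcal/mol. By itself the entropy term is +2.1 kcal/mol: on one molecule's way to the saddle point, translation and nearly all rotation stay as they were. In the 66 reactions counted for this class the median correction is +0.7 kcal/mol, four in five from -0.2 kcal/mol to +1.0 kcal/mol; here it lies inside that range. A margin of 0.9 kcal/mol around the electronic barrier plus 0.7 kcal/mol took in at least four in five of these reactions: keep it for a further reaction. For this reaction the sum is 12.2 kcal/mol, the computed barrier 12.4 kcal/mol: a gap of 0.2 kcal/mol, inside the margin.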